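Student: Which of the numbers I see for this step is "the barrier"?

Tutor: Let us read the structures before any energy: `c1cc2c(OC(=O)C)c(c(n2[n:9]c1)-c1ccccc1)-c1ccccc1.C[CH2:4][Br:2]>>c1c(cccc1)-c1c(OC(=O)C)c2ccc[n+:9](n2c1-c1ccccc1)[CH2:4]C.[Br-:2]`. N9 is a ring nitrogen of the six-membered ring, and its two neighbours are the nitrogen shared by both rings and a ring carbon bearing hydrogen. The five-membered ring carries the two phenyl groups and the ester group, and none of these sits on N9. In the bromoethane, C4 bears a methyl group and Br2. Across the step, the new bond N9-C4 forms and C4-Br2 breaks. In the product N9 has a positive formal charge, and bromide stands apart as an anion.

What happens here is a displacement of halide from an alkyl halide by the ring nitrogen of a pyridine-type heteroarene.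

What is open? How high is the saddle point between these two sides, and what becomes of that height when we change the kind of energy or the zero of the count?

We need a convention for the height: barriers start from the isolated molecules, as gas-phase electronic energy, save where noted. A neural network potential named OrbMol v2 gave the coordinates and energies. On that convention this step has a 36.4 kcal/mol barrier, in electronic energy, above the separated molecules. The barrier is that of a single starting conformer.

Now for the kind of energy. The treatment of low modes after Grimme gives each vibration an entropy between that of a harmonic oscillator and that of a free rotor, closer to the rotor the softer the vibration, while zero-point energy and enthalpy stay harmonic. The barrier measured from the separated molecules grows by 12.7 kcal/mol as free energy (low modes after Grimme, 298 K, 1 atm) replaces electronic energy. The step then has a 49.1 kcal/mol barrier, in free energy, above the separated molecules.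

And the zero of the count? The substrate and the bromoethane can be taken apart, or as the pair that they form, and that pair offers a second zero. The same saddle point then shows a 42.5 kcal/mol barrier, in electronic energy, above the complex of both partners. Counting from the complex of the two partners instead of the isolated molecules adds 6.1 kcal/mol to the electronic barrier. Its free-energy counterpart is a 42.7 kcal/mol barrier, in free energy, above the complex of both partners. The potential was built to copy ωB97M-V in def2-TZVPD.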